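Start with what is drawn. The first molecule is `Clc1ccc([C:5]#[N+:1][S-:8])cc1`. A chlorophenyl ring is bonded to C5, and C5 is joined to N1 by a triple bond. N1 carries a formal positive charge and is singly bonded to S8, which carries a formal negative charge. C5 and S8 are the two ends of this chain, and these ends are the atoms that take up new partners.

The second molecule is `Cl[C:2]#[CH:7]`. Its two carbons are joined by a triple bond. C2 bears the chlorine and C7 bears the hydrogen. The two carbons of this molecule therefore differ, and that difference poses the question of the fork.

Which ways round can the two molecules meet? One way is drawn as `Clc1ccc([C:5]#[N+:1][S-:8])cc1.Cl[C:2]#[CH:7]>>Clc1ccc(-[c:5]2[n:1][s:8][c:2](Cl)[cH:7]2)cc1`. This is the substituted carbon at sulfur path, with C5-C7 and S8-C2 as the new bonds. The other way is drawn as `Clc1ccc([C:5]#[N+:1][S-:8])cc1.Cl[C:2]#[CH:7]>>Clc1ccc(-[c:5]2[n:1][s:8][cH:7][c:2]2Cl)cc1`. This is the substituted carbon at carbon path, with C5-C2 and S8-C7 as the new bonds.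

What do the two products look like? They are `Clc1ccc(-[c:5]2[cH:7][c:2](Cl)[s:8][n:1]2)cc1` and `Clc1ccc(-[c:5]2[n:1][s:8][cH:7][c:2]2Cl)cc1`. Each holds a five-membered ring with nitrogen and sulfur next to each other, and each keeps the chlorophenyl ring. They differ in the place of the chlorine. On the substituted carbon at sulfur path, C2 ends up bonded to S8. On the substituted carbon at carbon path, C2 ends up bonded to C5.

Which way round should be favoured? The forecaster reasoned that the electron-rich sulfur end would reach into the empty orbital of the chlorinated partner. It reasoned that the chlorine would polarise this orbital away from C2 and toward C7. The forecaster expected that S8 would bond to C7 and C5 to C2. It argued that sulfur on C2 would meet the smallest lobe of the empty orbital and bring the lone pairs of sulfur and chlorine close. The forecaster judged that the substituted carbon at carbon path would have the lower barrier.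

The level is ωB97M-V/def2-TZVP//B3LYP-D3(BJ)/def2-SVP in the gas phase and the energies are given in electronic energy, unless something else is named; a barrier is counted from the separated molecules. The blind forecast that the substituted carbon at carbon path would have the lower barrier does not hold: the barrier in electronic energy above the separated molecules at ωB97M-V/def2-TZVP//B3LYP-D3(BJ)/def2-SVP in the gas phase on the substituted carbon at carbon path, 12.1 kcal/mol, and that on the substituted carbon at sulfur path, 12.3 kcal/mol, are about the same.

How far apart do the two barriers stand? In the calculation, the barrier in electronic energy above the separated molecules at ωB97M-V/def2-TZVP//B3LYP-D3(BJ)/def2-SVP in the gas phase of the substituted carbon at sulfur path and that of the substituted carbon at carbon path lie 0.2 kcal/mol apart, which counts as about the same. The substituted carbon at carbon path and the substituted carbon at sulfur path lie too close to name a winner.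

Next come the transition states. The bond orders are of Wiberg's kind, in the IAO basis, at B3LYP-D3(BJ)/def2-SVP. How far has each new bond come on the substituted carbon at carbon path? C5-C2 has made 17% of its change in bond order at the transition state of the substituted carbon at carbon path, and S8-C7 has made 21% of its change in bond order. At the transition state of the substituted carbon at carbon path, S8-C7 and C5-C2 are about equally far along.

The same question goes to the substituted carbon at sulfur path, with its own pair of new bonds. C5-C7 has made 18% of its change in bond order at the transition state of the substituted carbon at sulfur path, and S8-C2 has made 18% of its change in bond order. At the transition state of the substituted carbon at sulfur path, C5-C7 and S8-C2 are about equally far along.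

How do the two saddle points compare as wholes? Take the average progress of the new bonds. The mean share of their change in bond order that the two forming bonds have made at the transition state of the substituted carbon at carbon path, 19%, and that at the transition state of the substituted carbon at sulfur path, 18%, are about the same. Then take the balance between the two new bonds. The synchronicity at the transition state of the substituted carbon at sulfur path, 0.99, is larger than that at the transition state of the substituted carbon at carbon path, 0.91. Where do the saddle points stand along the way from the molecules to the ring? The transition state is early in both paths.

What of the two products in energy? As computed, the reaction energy in electronic energy between the separate, relaxed molecules of the two sides at ωB97M-V/def2-TZVP//B3LYP-D3(BJ)/def2-SVP in the gas phase on the substituted carbon at carbon path, -91.2 kcal/mol, and that on the substituted carbon at sulfur path, -91.3 kcal/mol, are about the same.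

A final comparison takes the barriers at the level of the geometries. There, the barrier in electronic energy above the separated molecules at B3LYP-D3(BJ)/def2-SVP in the gas phase on the substituted carbon at carbon path, 8.4 kcal/mol, and that on the substituted carbon at sulfur path, 8.5 kcal/mol, are about the same.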